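`COCc1cccc([C:7]#[N+:6][S-:8])c1.Cl[C:4]#[CH:5]>>COCc1cccc(-[c:7]2[n:6][s:8][c:4](Cl)[cH:5]2)c1`

`CCOc1cccc([C:7]#[N+:6][S-:8])c1.Cl[C:4]#[CH:5]>>CCOc1cccc(-[c:7]2[n:6][s:8][c:4](Cl)[cH:5]2)c1`

As drawn, from left to right, either reaction is a 1,3-dipolar cycloaddition of a nitrile sulfide to an alkyne.

The methoxymethyl member and the ethoxy member share their reacting parts. Each uses the same small alkyne, chloroacetylene, with chlorine on C4 and hydrogen on C5. Each also uses an aryl nitrile sulfide: a benzene ring carrying C7, with a triple bond from C7 to N6, a positive charge on N6 and a negative charge on S8.

Two bonds form in both reactions: C7-C5 and S8-C4. The nitrile carbon joins the alkyne carbon that bears hydrogen, and sulfur joins the one that bears chlorine. No bond is drawn as breaking. C7-N6 and C5-C4, each a triple bond in the starting materials, stay in place as bonds of the new ring, which runs C7, N6, S8, C4, C5 and back to C7.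

The one change is the group on the benzene ring. The methoxymethyl member carries a methoxymethyl group, bound to the ring through its methylene carbon. The ethoxy member carries an ethoxy group, bound to the ring through oxygen. In both, the group stands meta to the ring carbon that holds the nitrile sulfide carbon. It sits on no atom that gains a bond and next to none; it is further off, out on the benzene ring.

Each product is an isothiazole, a five-membered ring with sulfur and nitrogen bonded to each other, chlorine on the carbon next to sulfur, and the substituted benzene ring on the carbon next to nitrogen.

A barrier means, for both members, the height above the separated molecules; the barriers are given in electronic energy, in the gas phase; both levels use one set of geometries, optimised at B3LYP-D3(BJ)/def2-SVP; two barriers that lie 1.0 kcal/mol or less apart count as too close to call.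

At M06-2X/def2-TZVP one finds a barrier of 14.1 kcal/mol for the methoxymethyl member and of 15.1 kcal/mol for the ethoxy member, a gap of 1.0 kcal/mol: too close to call.

For the methoxymethyl member the barrier at ωB97M-V/def2-TZVP is 12.3 kcal/mol, for the ethoxy member it is 13.4 kcal/mol; the methoxymethyl member's is the lower by 1.1 kcal/mol.

Going from M06-2X/def2-TZVP to ωB97M-V/def2-TZVP, the barrier of the methoxymethyl member moves by -1.8 kcal/mol, that of the ethoxy member by -1.7 kcal/mol; the gap, the ethoxy member's barrier less the methoxymethyl member's, goes from +1.0 kcal/mol to +1.1 kcal/mol: a move of 0.1 kcal/mol.

For the 434 pairs counted in this class, which 325 reactions make up, the sizes of the moves have these medians: 2.0 kcal/mol for a barrier, 0.1 kcal/mol for a gap; for eight of ten gaps the move is 0.4 kcal/mol or less; taken over the 162 pairs whose gap is called at M06-2X/def2-TZVP: the same order at ωB97M-V/def2-TZVP in 135, the other order in none, too close to call in 27; this pair is among those counted.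

Should a further pair of this class come up, the gap at M06-2X/def2-TZVP stands for the gap at ωB97M-V/def2-TZVP, give or take 0.4 kcal/mol in eight cases of ten; against a gap's 0.1 kcal/mol, a barrier's own median move is 2.0 kcal/mol: twice as much or more; these numbers are on the change of level alone, not on how true either level is.

Here the gap moves by 0.1 kcal/mol, which is within the allowance of 0.4 kcal/mol; too close to call at M06-2X/def2-TZVP, the pair's order is called at ωB97M-V/def2-TZVP: the methoxymethyl member has the lower barrier.

How often such an estimate holds was counted on some computed cases of the class; for further cases it may hold less often.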